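`C[C@H:9]1[C:3](=[O:5])[CH2:8][CH:6]=[C:1]1Br>>C/[CH:9]=[C:1](/Br)[CH:6]=[CH2:8].[C-:3]#[O+:5]`

`C[C@@H:9]1[C:3](=[O:5])[CH2:8][CH:6]=[C:1]1c1ccccc1F>>C/[CH:9]=[C:1](/c1ccccc1F)[CH:6]=[CH2:8].[C-:3]#[O+:5]`

Taken from left to right as drawn, the one reaction is a cheletropic loss of carbon monoxide from a cyclic ketone to a diene and so is the other.

Common to the bromo member and the 2-fluorophenyl member is the left-hand side: a cyclic ketone, a five-membered ring of C9, C3, C8, C6 and C1, in which C3 carries the carbonyl oxygen O5, C9 carries a methyl group, and C6 and C1 share the ring's carbon-carbon double bond. The right-hand side of each holds two molecules: an open-chain diene with the atom sequence C9, C1, C6, C8, and carbon monoxide, made up of C3 and O5. Two bonds are gone in both reactions, C9-C3 and C8-C3, and the ring is open. C9-C1 rises to a double bond, and C6-C8 rises to a double bond. C1-C6 drops to a single bond. C3-O5 rises to a triple bond, drawn with formal charges on C3 and O5. The one group that is changed sits on C1: a bromine atom in the bromo member, a fluorinated benzene ring in the 2-fluorophenyl member. C1 is an atom whose bonds change, so on each side the group stands directly on a reacting atom. In the 2-fluorophenyl member the fluorine lies further off, on the ring carbon next to the one bonded to C1.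

Structures are not part of the comparison: reactants and products are the gas-phase ones in both media; either member's reaction energy is a difference between the separate, relaxed molecules of the two sides: right-hand side less left-hand side; only the medium changes; the reaction energies stay electronic and at B3LYP-D3(BJ)/def2-SVP; which member has the lower, that is the more negative, reaction energy is said only for differences above 1.0 kcal/mol.

The reaction energies in the gas phase are 29.2 kcal/mol (the bromo member) and 32.5 kcal/mol (the 2-fluorophenyl member); the bromo member's reaction energy is the lower of the two, by 3.3 kcal/mol.

The bromo member's reaction energy in a conductor-like polarizable continuum model of toluene amounts to 30.0 kcal/mol, the 2-fluorophenyl member's to 33.5 kcal/mol, so that the bromo member lies 3.5 kcal/mol lower.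

On paper, the 2-fluorophenyl member's reaction forwards and the bromo member's backwards add up to an exchange, whose energy is the 2-fluorophenyl member's reaction energy less the bromo member's.

As the medium changes, the bromo member's reaction energy shifts by +0.8 kcal/mol, the 2-fluorophenyl member's by +1.0 kcal/mol; the difference reads +3.3 kcal/mol in the gas phase and +3.5 kcal/mol in the conductor-like model of toluene and so changes by 0.2 kcal/mol.

In this class, where 320 pairs of 264 reactions are counted, this change of medium shifts a reaction energy by 1.3 kcal/mol and the difference within a pair by 0.2 kcal/mol, median sizes; in eight pairs out of ten the difference changes by at most 0.4 kcal/mol; 192 pairs can be ranked in the gas phase, and in the conductor-like model of toluene the ranking is unchanged in 178, reversed in none and lost, as too close, in 14; this pair is part of that count.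

For one more pair from the class, estimate the difference in the conductor-like model of toluene by the one in the gas phase; eight times out of ten the two lie within 0.4 kcal/mol; the lower member stays the lower in 178 of 192 pairs that can be ranked; single reaction energies are shifted at least twice as much, 1.3 kcal/mol against 0.2 kcal/mol in the median; the 0.4 kcal/mol reflects how the differences scatter, not how accurate the continuum model is.

This pair: a change of 0.2 kcal/mol in the difference, within the 0.4 kcal/mol that covers eight pairs in ten; the ranking is the same both times: the bromo member lies lower in the gas phase and in the conductor-like model of toluene.

How often such an estimate holds was counted on some computed cases of the class; for further cases it may hold less often.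

B3LYP-D3(BJ)/def2-SVP puts the gas-phase reaction energies too high: on the same geometries ωB97M-V/def2-TZVP gives +25.0 kcal/mol for the bromo member and +27.3 kcal/mol for the 2-fluorophenyl member.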